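The case under discussion is the step `C[C:8](C)=[S+:3][O-:2].C[C:7]#[C:5]c1ccc([N+](=O)[O-])cc1>>C[C:8]1(C)[S:3][O:2][C:5](c2ccc([N+](=O)[O-])cc2)=[C:7]1C`. On these structures the forecaster reasoned that the two new bonds need not form to the same degree. As drawn, C8 carries two methyl groups and a double bond to S3, which bears a formal positive charge, while O2 on S3 bears a formal negative one. C7 and C5 are joined by a triple bond; C7 carries a methyl group and C5 a nitrophenyl group. Two bonds must form, C8-C7 and O2-C5, and in the product C5 and C7 are joined by a double bond, and C8 and S3 by a single bond. The atoms C8, S3, O2, C5 and C7 make up the five-membered ring of the product.

The step drawn here, read from left to right, is a 1,3-dipolar cycloaddition of a sulfine (a thiocarbonyl oxide) to an alkyne. In the terms used from here on, partner A is `C[C:8](C)=[S+:3][O-:2]`, which bears O2, S3 and C8, and partner B is `C[C:7]#[C:5]c1ccc([N+](=O)[O-])cc1`, which bears C5 and C7.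

The forecaster reasoned that the two methyl groups would push electron density toward C8. It argued that the nitrophenyl group would drain density from the triple bond and that C7 would become the more receptive site. The contact between C8 and C7 should therefore lead and be the shorter one at the transition state, and the contact between O2 and C5 should lag. The forecaster assumed that the methyl groups on C8 would also keep the first of these distances from becoming very short. It expected a moderate difference between the two lengths, and it committed to a value for each.

The barrier was approached as a balance. The forecaster judged sulfines to be modest dipoles. It thought alkynes somewhat less reactive partners than alkenes because their pi system would be stiffer. It reasoned that the two methyl groups on C8 would add a further cost. Against these costs it expected the nitro group to lower the accepting orbital of the alkyne and to improve the match with the sulfine carbon. From that balance it reasoned its way to one figure for the barrier above the complex of the two partners. It expected the ring closure to be strongly exothermic, and it concluded that the transition state would be central.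

Now the calculation. The path runs in one stage. The optimised saddle point has a C8-C7 distance of 2.16 Å at the transition state. The forecast of 2.25 Å for C8-C7 was 0.09 Å too long, which counts as a hit. For the carbon-oxygen contact the same structure has an O2-C5 distance of 2.27 Å. The forecast of 2.35 Å for O2-C5 was 0.08 Å too long, which counts as a hit. The finished ring then has a C8-C7 distance of 1.53 Å at the product end of the path and an O2-C5 distance of 1.37 Å.

How far have the bonds come at the saddle point? Charges are IAO charges and bond orders are Wiberg bond orders in the IAO basis, at B3LYP-D3(BJ)/def2-SVP. The two new contacts show a C8-C7 bond order of 0.38 at the transition state and an O2-C5 bond order of 0.23. Inside partner A the same structure has a C8-S3 bond order of 1.25 and an S3-O2 bond order of 1.17, and inside partner B it has a C7-C5 bond order of 2.35. Measured along the path, C8-C7 has made 39% of its change in bond order, and O2-C5 has made 22% of its change in bond order. The two forming bonds have made 31% of their change in bond order on average. The blind forecast that the transition state would be central does not hold: the transition state is early.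

The charges can be read atom by atom. The oxygen O2 shows a charge of -0.80 e on O2 at the reactant end of the path and a charge of -0.71 e on O2 at the transition state. The carbon C5 shows a charge of -0.06 e on C5 at the reactant end of the path and a charge of 0.02 e on C5 at the transition state. Across the two molecules the calculation has a net charge of 0.00 e on partner A at the transition state and a net charge of 0.00 e on partner B at the transition state.

The energies come next. Unless something else is named, an energy here is an electronic energy at ωB97M-V/def2-TZVP on geometries from B3LYP-D3(BJ)/def2-SVP in the gas phase, and a barrier is counted from the complex of the two partners. On the frontier orbitals, the gap from the HOMO of partner B to the LUMO of partner A at B3LYP-D3(BJ)/def2-SVP, 5.2 eV, is larger than the gap from the HOMO of partner A to the LUMO of partner B at B3LYP-D3(BJ)/def2-SVP, 3.7 eV. Across the whole step the calculation gives a -39.6 kcal/mol reaction energy in electronic energy between the minima at the two ends of the path at ωB97M-V/def2-TZVP//B3LYP-D3(BJ)/def2-SVP in the gas phase.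

The saddle point can also be taken apart into its two molecules. On shape, the electronic distortion energy of partner A at B3LYP-D3(BJ)/def2-SVP in the gas phase, 16.4 kcal/mol, is larger than that of partner B, 13.7 kcal/mol. The two distorted molecules meet with an electronic interaction energy of -14.6 kcal/mol between the two distorted partners at the transition state at B3LYP-D3(BJ)/def2-SVP in the gas phase. The 16.4 kcal/mol of electronic energy to distort partner A, the 13.7 kcal/mol of electronic energy to distort partner B and the electronic interaction energy of -14.6 kcal/mol between them add up to the barrier of 15.5 kcal/mol in electronic energy above the separated molecules at B3LYP-D3(BJ)/def2-SVP in the gas phase. The calculation closes on a barrier of 30.5 kcal/mol in electronic energy above the complex of the two partners at ωB97M-V/def2-TZVP//B3LYP-D3(BJ)/def2-SVP in the gas phase. The blind forecast of 21.0 kcal/mol for the barrier in electronic energy above the complex of the two partners at ωB97M-V/def2-TZVP//B3LYP-D3(BJ)/def2-SVP in the gas phase was 9.5 kcal/mol too low.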